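`C[C:1]#[CH:3].c1ccc2c(c1)O[BH:5]O2`

Let us begin at the board with what the drawing gives us. On one side stands a small alkyne: C3 is the terminal carbon and carries one hydrogen, while C1 is the inner carbon and carries the methyl group. On the other side stands a boron, B5, which holds H5 and two oxygens. Those oxygens tie B5 into a five-membered ring, and that ring is fused to a benzene ring. Here is the whole change as we write it: `C[C:1]#[CH:3].c1ccc2c(c1)O[BH:5]O2>>C/[CH:1]=[CH:3]/[B:5]1Oc2ccccc2O1`. As drawn, from left to right, this step is a hydroboration of an alkyne by a free monomeric borane, boron and hydrogen adding to one side over four centres.

Now we read the right-hand side. B5 stands on C3, the carbon that already carries a hydrogen, and the former H5 stands on C1, the carbon that carries the methyl group. So C3-B5 forms, C1-H5 forms and B5-H5 breaks, and the triple bond C3-C1 is drawn double in the product.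

That leaves us three questions for the board. How high does the saddle point of this change stand? How far apart are the numbers from one level to the next? And what does the reaction energy come to?

We have one set of structures to work with: the saddle point and the minima on both sides are optimised at B3LYP-D3(BJ)/def2-SVP, and every other level is a single point on those structures. The setting, unless another is named: electronic energy, B3LYP-D3(BJ)/def2-SVP, the gas phase, with a barrier measured from the separated molecules. For the level that found the structures, the calculation has a 27.6 kcal/mol barrier in electronic energy above the separated molecules at B3LYP-D3(BJ)/def2-SVP in the gas phase. Keep the structures and change only the basis set, and we write down a 29.4 kcal/mol barrier in electronic energy above the separated molecules at B3LYP-D3(BJ)/6-31G(d)//B3LYP-D3(BJ)/def2-SVP in the gas phase. The next row of our column holds a 25.1 kcal/mol barrier in electronic energy above the separated molecules at PBE0-D3(BJ)/def2-TZVP//B3LYP-D3(BJ)/def2-SVP in the gas phase. On the bottom row we put a 30.1 kcal/mol barrier in electronic energy above the separated molecules at ωB97M-V/def2-TZVP//B3LYP-D3(BJ)/def2-SVP in the gas phase.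

Now the far end of the path, in a column of its own. The level of the optimisation gives a reaction energy that comes to -53.2 kcal/mol in electronic energy between the separate, relaxed molecules of the two sides at B3LYP-D3(BJ)/def2-SVP in the gas phase. The change of basis set brings us a reaction energy that comes to -53.4 kcal/mol in electronic energy between the separate, relaxed molecules of the two sides at B3LYP-D3(BJ)/6-31G(d)//B3LYP-D3(BJ)/def2-SVP in the gas phase. Beneath it we write a reaction energy that comes to -53.7 kcal/mol in electronic energy between the separate, relaxed molecules of the two sides at PBE0-D3(BJ)/def2-TZVP//B3LYP-D3(BJ)/def2-SVP in the gas phase. The bottom row carries a reaction energy that comes to -49.2 kcal/mol in electronic energy between the separate, relaxed molecules of the two sides at ωB97M-V/def2-TZVP//B3LYP-D3(BJ)/def2-SVP in the gas phase.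

Back to the saddle point, row by row, in the same order. We take the change of basis set: set against B3LYP-D3(BJ)/def2-SVP, B3LYP-D3(BJ)/6-31G(d)//B3LYP-D3(BJ)/def2-SVP raises the barrier, counted from the separated molecules, by 1.8 kcal/mol; both barriers are in electronic energy in the gas phase. On the next row, set against B3LYP-D3(BJ)/def2-SVP, PBE0-D3(BJ)/def2-TZVP//B3LYP-D3(BJ)/def2-SVP lowers the barrier, counted from the separated molecules, by 2.5 kcal/mol; both barriers are in electronic energy in the gas phase. And on the bottom row, set against B3LYP-D3(BJ)/def2-SVP, ωB97M-V/def2-TZVP//B3LYP-D3(BJ)/def2-SVP raises the barrier, counted from the separated molecules, by 2.5 kcal/mol; both barriers are in electronic energy in the gas phase.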